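`C[C@H]1[C@H](CO)[C@@:3]2(C)[N:4]=[N:1][C@@H:8]1[N:6]=[N:2]2`

A methyl group sits on C3 and a hydrogen on C8, the two bridgehead carbons of the reactant, in the reaction as drawn: `C[C@H]1[C@H](CO)[C@@:3]2(C)[N:4]=[N:1][C@@H:8]1[N:6]=[N:2]2>>C[C@H]1[C@H](CO)[C:3](C)=[N:4][N:1]=[CH:8]1.[N:6]#[N:2]`. As drawn, from left to right, this step is a retro-Diels-Alder loss of dinitrogen from the bicyclic adduct of an azine and an alkene. The ring carbon next to C3 carries a hydroxymethyl group, the ring carbon next to C8 carries a methyl group, and these two carbons are bonded to each other, forming a two-carbon bridge. Two further bridges join C3 and C8 in `C[C@@H]1[C@H:8]2[N:6]=[N:2][C@:3](C)([N:4]=[N:1]2)[C@H]1CO`: one runs through N4 and N1, which share a double bond, and the other through N2 and N6, which also share a double bond. Two bonds break, C3-N2 and N6-C8, and this releases N2 and N6 as dinitrogen, `N#N`, with a triple bond joining the pair. The other product, `C[C:3]1=[N:4][N:1]=[CH:8][C@@H](C)[C@@H]1CO`, is a six-membered ring of C3, N4, N1, C8 and the two bridge carbons. In it, C3-N4 rises to a double bond, C8-N1 rises to a double bond, and N1-N4 drops to a single bond. Electronic energies in the gas phase, barriers from the reactant at its lowest located minimum; both levels on geometries from B3LYP-D3(BJ)/def2-SVP. The barrier of this step: 13.0 kcal/mol at B3LYP-D3(BJ)/def2-SVP; 14.7 kcal/mol at ωB97M-V/def2-TZVP; the move, +1.7 kcal/mol. Over 376 steps of the class, computed alike, that change has a median of +3.3 kcal/mol; its middle eight tenths run from +2.8 kcal/mol to +3.8 kcal/mol: this step lies under the lower end of that span. Take the barrier at B3LYP-D3(BJ)/def2-SVP of a next step computed alike and add the median of its class; the barrier at ωB97M-V/def2-TZVP should lie within 0.5 kcal/mol of that: in the class itself that held for eight of ten or more of the steps. This step's own barriers, 13.0 kcal/mol at B3LYP-D3(BJ)/def2-SVP and 14.7 kcal/mol at ωB97M-V/def2-TZVP, differ by 1.7 kcal/mol; with the median added the sum reads 16.3 kcal/mol and misses by 1.6 kcal/mol: outside the allowance. This step is itself among the 376 steps counted.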